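`C[S@:3](=[O:7])[C@@H:2]1C(=O)CCC[CH2:4]1`

Which bonds have to be made and broken? Compare the two sides and you find H4-O7, H4-C4 and C2-S3: `C[S@:3](=[O:7])[C@@H:2]1C(=O)CCC[CH2:4]1>>C[S:3][OH:7].O=C1CCC[CH:4]=[CH:2]1`. As drawn, from left to right, this step is a sulfoxide syn elimination.

What stands on the left? One molecule, a six-membered ring ketone with a sulfoxide group on the ring carbon beside the carbonyl. That ring carbon is C2, and both C2 and S3 are drawn as stereocentres. S3 bears a methyl group and O7, and O7 is drawn with a double bond to sulfur. Then look at C4, the other ring neighbour of C2: it is a methylene carbon, and H4 is one of its two hydrogens.

And what stands on the right? Two molecules. One is methanesulfenic acid, in which sulfur and oxygen are joined by a single bond and O7 carries the former H4. The other is cyclohexenone, a ring ketone with a carbon-carbon double bond between C2 and C4. Neither C2 nor S3 is drawn as a stereocentre on this side.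

What has happened to each bond, then? H4-O7 is the new bond, and it joins a hydrogen from the ring to the oxygen of the sulfoxide group. H4-C4 and C2-S3 both break, and the sulfur fragment parts from the ring. C4-C2 rises to a double bond.

Throughout this class one molecule becomes two; both reaction energies are taken between the separate, relaxed molecules of the two sides, the reactant side's energy being taken off the product side's; the level is B3LYP-D3(BJ)/def2-SVP in the gas phase, for geometries and harmonic frequencies too. The electronic reaction energy of this step, 7.4 kcal/mol, becomes 4.8 kcal/mol with zero-point energy: the correction amounts to -2.6 kcal/mol. Every vibration keeps some energy even at absolute zero, its zero-point energy; one molecule ends as two, so some vibrations have turned into free motion, and the product side holds less zero-point energy. Over all 8,144 computed steps in which one molecule becomes two, whatever their class, none larger than 24 non-hydrogen atoms, the correction has a median of -3.8 kcal/mol, and four in five lie between -5.0 kcal/mol and -2.4 kcal/mol; for a step whose class is not counted, that gives: electronic reaction energy less 3.8 kcal/mol, margin 1.4 kcal/mol. Among 93 counted steps of this class the median correction is -2.9 kcal/mol; -3.2 kcal/mol to -2.5 kcal/mol holds four in five; this step lies inside that range. To estimate the reaction energy with zero-point energy of a further step of this class, take 2.9 kcal/mol off its electronic reaction energy and allow 0.4 kcal/mol, that range's farthest reach from its median; neither margin says how accurate a reaction energy is at this level: each measures the spread of the correction. On this step the coarser rule gives 3.6 kcal/mol against 4.8 kcal/mol computed: 1.2 kcal/mol apart, inside the coarser rule's margin of 1.4 kcal/mol. The class's rule on this step: 7.4 kcal/mol less 2.9 kcal/mol gives 4.5 kcal/mol, 0.3 kcal/mol from the computed 4.8 kcal/mol, inside the class's margin of 0.4 kcal/mol; on this step the class's rule is the closer of the two. Oxidised sulfur needs a larger basis than def2-SVP. B3LYP-D3(BJ)/def2-SVP puts this step's electronic reaction energy too low: on the same geometries ωB97M-V/def2-TZVP gives +14.6 kcal/mol.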